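`C/[CH:7]=[C:2](\N)C[C:1](=O)[OH:5]`

Which bonds have to be made and which broken among C1, C2, C7 and O5? Read them off the drawing: `C/[CH:7]=[C:2](\N)C[C:1](=O)[OH:5]>>C[CH:7]([OH:5])[C:2]1(N)C[C:1]1=O`. A carbon-carbon bond forms, a carbon-oxygen bond forms, a carbon-oxygen bond breaks and a carbon-carbon double bond becomes a single bond: this step and the other members of its class, steps that start from one molecule, taken from a public data set and computed anew, share this pattern of bonds. Of a structure only the changing bonds, and which of them have an atom in common, decide on membership; 10 non-hydrogen atoms is the largest member's size.

What are you looking at on the left? One open-chain molecule, a carboxylic acid with a chain of five carbons. C1 is the acid carbon: it carries a carbonyl oxygen and the hydroxyl oxygen O5, and a methylene group links it to C2. C2 bears an amino group and is double-bonded to C7, and C7 carries one hydrogen and a methyl group. Which bonds change? C1-C2 forms, joining the acid carbon to the amino-bearing carbon across the methylene group. C7-O5 forms, and C1-O5 breaks: the hydroxyl oxygen passes from the acid carbon to C7. C2-C7 drops to a single bond. What shape do the reacting atoms take on the way? At the saddle point, C1, C2, C7 and O5 form a ring of four atoms. And what is new in the product? A three-membered ring of C1, C2 and the methylene carbon, which makes it a cyclopropanone with its carbonyl at C1. C2 now bears the amino group and the side chain through C7, and C7 bears a hydroxyl group.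

The geometries come from B3LYP-D3(BJ)/def2-SVP; the barriers, electronic energies in the gas phase, count from the minimum at the reactant end of the path. The barrier of this step: 89.3 kcal/mol at M06-2X/def2-TZVP; 87.5 kcal/mol at ωB97M-V/def2-TZVP; the move, -1.8 kcal/mol. The class's own record, 125 steps computed alike: a median move of -2.7 kcal/mol, eight of ten from -3.8 kcal/mol to -1.8 kcal/mol: this step lies at the upper edge of that span. For a next step computed alike expect the barrier at ωB97M-V/def2-TZVP within 1.1 kcal/mol of its barrier at M06-2X/def2-TZVP plus the class's median: it held in eight of ten or more of these steps. This step's own barriers, 89.3 kcal/mol at M06-2X/def2-TZVP and 87.5 kcal/mol at ωB97M-V/def2-TZVP, differ by 1.8 kcal/mol; once the median is added the distance is 0.9 kcal/mol (the sum: 86.6 kcal/mol): within the allowance. This step is one of the 125 steps counted.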